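Here is the step on the board: `C/[CH:3]=[CH:5]/[CH2:1][CH2:7]/[CH:4]=[CH:8]/c1ccc(Br)cc1>>C[C@@H:3]([CH:5]=[CH2:1])[C@H:8](c1ccc(Br)cc1)[CH:4]=[CH2:7]`. We begin with what sits on the atoms that react. In the reactant, C3 carries a methyl group and is joined by a double bond to C5. C8 carries a phenyl ring with a bromine atom para to the chain, and it is joined by a double bond to C4. C5 is bonded to the methylene carbon C1, C4 is bonded to the methylene carbon C7, and C1 and C7 are bonded to each other. Read along the chain, the six atoms run C3, C5, C1, C7, C4, C8, with the methyl group at one outer carbon and the bromophenyl group at the other.

Now the right-hand side. In the product C3 and C8 are bonded to each other, each still carrying its group, and C1 and C7 are the methylene ends of two separate vinyl groups. So C3-C8 forms and C1-C7 breaks. C3-C5 drops to a single bond, C4-C8 drops to a single bond, C5-C1 rises to a double bond, and C7-C4 rises to a double bond.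

As drawn, from left to right, this step is a Cope rearrangement.

Before we walk the path, we fix our terms. Here the level is B3LYP-D3(BJ)/def2-SVP in the gas phase, energies are told in electronic energy and a barrier is measured from the minimum at the reactant end of the path, save where something else is named. The bond orders are of Wiberg's kind, in the IAO basis.

We keep our eyes on C3, C8, C1 and C7 as we leave the reactant end. The point at 25% of the stretch of the path in which the bonds change has an electronic energy at B3LYP-D3(BJ)/def2-SVP in the gas phase of 31.2 kcal/mol above the minimum at the reactant end of the path, with 2.59 Å for C3-C8 (bond order 0.10), 2.06 Å for C1-C7 (0.66).

Where does the transition state lie? The transition state comes at 52% of the stretch of the path in which the bonds change. Judged by how far the bond changes have come at the transition state, 54% on average (under 40% early, over 60% late), the transition state is central; the per cent of the stretch says where it lies on the way, which is another measure. At that saddle point the reacting atoms form a ring of six atoms, and its shape is a boat.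

How high does the saddle point stand? The calculation gives a 39.3 kcal/mol barrier at B3LYP-D3(BJ)/def2-SVP in the gas phase, in electronic energy, above the minimum at the reactant end of the path. Beside it stands a 47.3 kcal/mol barrier at ωB97M-V/def2-TZVP//B3LYP-D3(BJ)/def2-SVP in the gas phase, in electronic energy, above the minimum at the reactant end of the path. The path has a single stage.

Do C1-C7 and C3-C8 change together or one after the other? Along the path C1-C7 changes before C3-C8. Each bond has its own place: C1-C7 is half changed at 36% of the stretch of the path in which the bonds change, and C3-C8 is half changed at 62% of that stretch.

Beyond the saddle point we return to the same two bonds, C3-C8 and C1-C7. The point at 74% of the stretch of the path in which the bonds change has an electronic energy at B3LYP-D3(BJ)/def2-SVP in the gas phase of 35.0 kcal/mol above the minimum at the reactant end of the path, with 2.06 Å for C3-C8 (bond order 0.62), 2.66 Å for C1-C7 (0.08).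

At 74% of that stretch the path is not yet at its end: the energy there lies 27.0 kcal/mol above the minimum at the product end of the path. The step as a whole carries a reaction energy of 8.0 kcal/mol at B3LYP-D3(BJ)/def2-SVP in the gas phase, in electronic energy, between the minima at the two ends of the path.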